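`CC[C:5](C(=[OH+])/[CH:9]=[CH:7]/Cl)=[CH2:3]`

I start with the bonds. One has to be made, C3-C7, and here is the step as drawn: `CC[C:5](C(=[OH+])/[CH:9]=[CH:7]/Cl)=[CH2:3]>>CC[C+:5]1C(O)=[CH:9][C@H:7](Cl)[CH2:3]1`. As drawn, from left to right, this step is a Nazarov cyclisation.

Now I read the left side. C3 is a methylene end, double bonded to C5. C5 carries the ethyl group. C5 is also bonded to a carbon that bears the oxygen, and that oxygen holds the formal positive charge. The same carbon is bonded to C9. C9 is double bonded to C7, and C7 carries the chlorine. That makes an open chain of five carbons from C3 to C7, counting the oxygen-bearing carbon.

Now the right side. The product holds a five-membered carbon ring. I walk round it: C3, C5, the oxygen-bearing carbon, C9, C7, and back to C3. The positive charge now stands on C5. The oxygen is a hydroxyl group, and its carbon is double bonded to C9. C7 keeps the chlorine and is a stereocentre.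

So I write down the changes. C3-C7 forms. C3-C5 drops to a single bond. C9-C7 drops to a single bond. Nothing breaks. I commit to that list and move on to the path.

Terms for what comes: what follows is electronic energy at B3LYP-D3(BJ)/def2-SVP in the gas phase wherever nothing else is named, with each barrier counted from the minimum at the reactant end of the path. By bond order is meant the Wiberg bond order in the IAO basis, by charge the IAO charge.

The bond to look at is C3-C7. At 2% of the stretch of the path in which the bonds change the electronic energy at B3LYP-D3(BJ)/def2-SVP in the gas phase is 6.9 kcal/mol above the minimum at the reactant end of the path, with C3-C7 at 2.66 Å (bond order 0.09).

The path runs in one stage. How high is the barrier on that path? The calculation finds a barrier in electronic energy above the minimum at the reactant end of the path at B3LYP-D3(BJ)/def2-SVP in the gas phase that comes to 15.3 kcal/mol. Beside it stands a barrier in electronic energy above the minimum at the reactant end of the path at ωB97M-V/def2-TZVP//B3LYP-D3(BJ)/def2-SVP in the gas phase that comes to 15.2 kcal/mol.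

Where does the transition state lie? The transition state lies at 52% of the stretch of the path in which the bonds change. How far has the bond change come there? Judged by how far the bond change has come at the transition state, 42% (under 40% early, over 60% late), the transition state is central; the per cent of the stretch says where it lies on the way, which is another measure.

Next I take C3-C7 at the top. At 52% of the stretch of the path in which the bonds change the electronic energy at B3LYP-D3(BJ)/def2-SVP in the gas phase is 15.3 kcal/mol above the minimum at the reactant end of the path, with C3-C7 at 2.11 Å (bond order 0.43). At 52% of that stretch the path is not yet at its end: the energy there lies 20.8 kcal/mol above the minimum at the product end of the path. The step has a reaction energy of -5.5 kcal/mol in electronic energy between the minima at the two ends of the path at B3LYP-D3(BJ)/def2-SVP in the gas phase.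

At what point does C3-C7 reach half of its change? C3-C7 reaches half of its change at 57% of the stretch of the path in which the bonds change.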